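`C/[CH:8]=[CH:3]\[CH:4]=[CH2:2].C/[CH:9]=[CH:6]/[N+](=O)[O-]`

What does swapping the formyl group on C6 for a nitro group do to this ring closure, both to its barrier and to the way its two new bonds come in?

The pair, for later: the diene `C=C/C=C\C` meets either `C/C=C/[N+](=O)[O-]`, the nitro member, or `C/C=C/C=O`, the formyl member. With labels, the nitro reaction is `C/[CH:8]=[CH:3]\[CH:4]=[CH2:2].C/[CH:9]=[CH:6]/[N+](=O)[O-]>>C[C@H:8]1[CH:3]=[CH:4][CH2:2][C@H:9](C)[C@H:6]1[N+](=O)[O-]`, and the formyl reaction carries the same numbers on the same reacting atoms. The diene chain runs C8, C3, C4, C2, with a methyl group on C8 and a methylene end at C2. The other molecule brings C9 and C6, with a methyl group on C9 and the varied group on C6. Two bonds form, C2-C9 and C8-C6, and a six-membered ring closes. C4-C3 rises to a double bond, while C2-C4, C3-C8 and C9-C6 each drop to a single bond.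

The group sits directly on C6, an atom that gains a bond. Its neighbour C9 has the same methyl group in both members, and the diene is the same molecule in both.

Open questions: Does the barrier move, and in which direction? Which new bond is further on in each member? What charge does C6 carry? Where does each step end?

Barrier first. What follows is electronic energy at ωB97M-V/def2-TZVP on geometries from B3LYP-D3(BJ)/def2-SVP in the gas phase wherever nothing else is named, with each barrier counted from the separated molecules. From the formyl member to the nitro member the barrier in electronic energy above the separated molecules at ωB97M-V/def2-TZVP//B3LYP-D3(BJ)/def2-SVP in the gas phase goes down by 3.1 kcal/mol, from 25.5 kcal/mol to 22.4 kcal/mol.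

Now the two transition states, one bond at a time. In each member the reacting atoms form a ring of six atoms, exo in shape, and the formyl one is also s-cis. Before any talk of bond progress: the bond orders are of Wiberg's kind, in the IAO basis and the charges are IAO charges, at B3LYP-D3(BJ)/def2-SVP.

C6 carries the group, and C8-C6 is the new bond at that atom. The bond to set it against is C2-C9. Which of the two has come further in each member? At the transition state of the nitro member, C8-C6 is less advanced than C2-C9, and C2-C9 is further along than C8-C6 at the transition state of the formyl member.

How evenly are the bonds changing? The synchronicity at the transition state of the nitro member, 0.64, is larger than that at the transition state of the formyl member, 0.58. As for the position on the path, the transition state is early in both members.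

Back to the atom that carries the group: what charge sits on C6? The charge on C6 at the transition state of the formyl member, -0.21 e, is more negative than that at the transition state of the nitro member, -0.14 e.

Now the other carbons of the new bonds, and the overall progress. The two members are about the same in the mean share of their change in bond order that the two forming bonds have made, the charge on C2, the charge on C8 and the charge on C9, all at the transition state.

Where does each step end, once the ring has closed? The reaction energy in electronic energy between the separate, relaxed molecules of the two sides at ωB97M-V/def2-TZVP//B3LYP-D3(BJ)/def2-SVP in the gas phase for the formyl member, -40.5 kcal/mol, is higher than that for the nitro member, -47.7 kcal/mol.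

How far does the effect on the barrier hang on the method? The barrier in electronic energy above the separated molecules at B3LYP-D3(BJ)/def2-SVP in the gas phase for the nitro member, 14.6 kcal/mol, is lower than that for the formyl member, 17.6 kcal/mol.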